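Student: What would someone seeing only `C[NH:4]CCO.[N:8]#[N:7]>>C[N:4](CCO)/[N:8]=[N:7]\[H]` predict for the saddle point and the barrier, and what does the calculation say?

Tutor: The forecaster thought at once of how strong and nonpolar the triple bond of dinitrogen is. It reasoned that this molecule should have almost no electrophilic character. The forecaster argued that the product would trade one pi bond of that unit for a weak single bond between two nitrogens, so the product should lie well above the reactants in energy. It reasoned further that the back reaction, a hydrogen shift through a small ring with loss of dinitrogen, should carry a cost of its own. The forecaster concluded that the forward barrier would be the reaction energy plus that cost, so it should be very high. The forecaster judged that the methyl and hydroxyethyl groups on the amine nitrogen would change this only slightly. Because the step should be so strongly uphill, the forecaster expected a late transition state. It pictured the new heavy-atom bond as largely formed there. The hydrogen was expected to be in flight between its two nitrogens, and the forecaster thought that it should sit closer to the one that receives it.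

Before the results, here is what the drawings alone say. The reactants are the amine `C[NH:4]CCO` and `[N:8]#[N:7]`, and the single product is `[H]/[N:7]=[N:8]\[N:4](C)CCO`. N4-H4 breaks, while N7-H4 forms and N4-N8 forms. The reacting atoms N4, H4, N7 and N8 make a ring of four atoms at the transition state.

The RGD1 data set reports no path followed from this saddle point at a DFT level; it assigned the saddle point to this reaction with a trained classifier. The saddle point and the energies are the set's: electronic energies at B3LYP-D3/TZVP in the gas phase, each side as the set optimised it, each molecule on its own. Ours, at B3LYP-D3(BJ)/def2-SVP on the set's geometries, are the bond orders (Wiberg, IAO basis) and the IAO charges.

Take the hydrogen to begin with. The optimised saddle point has N7-H4 measuring 1.17 Å at the transition state. On that distance, the forecast of 1.22 Å for N7-H4 came out 0.05 Å too long, which counts as a hit. The bond that the hydrogen leaves appears as N4-H4 measuring 1.63 Å. Now the heavy-atom contact, where the geometry shows N4-N8 measuring 2.00 Å. The forecast of 1.60 Å for N4-N8 came out 0.40 Å too short.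

Bond orders tell how much of each change is present in this one picture. For the two bonds to hydrogen: N7-H4 has made 66% of its change in bond order, and N4-H4 has made 68% of its change in bond order. For the bond between the amine nitrogen and dinitrogen, N4-N8 has made 52% of its change in bond order. The dinitrogen unit itself appears as N8-N7 with a bond order of 2.36. Averaged, the three forming and breaking bonds have made 62% of their change in bond order on average. As to the look of the transition state, the blind forecast that the transition state would be late holds: the saddle point is late.

Last, the energies. The product side comes with a 55.5 kcal/mol reaction energy. The way back has a reverse barrier of 34.1 kcal/mol above the product. In the forward direction the calculation finds a barrier of 89.6 kcal/mol above the separate reactants. Against that figure, the blind forecast of 77.0 kcal/mol for the barrier came out 12.6 kcal/mol too low.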